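`C[B:4](C)[CH2:8]/[CH:6]=[CH:1]/c1ccncc1`

Notes for later, straight from the drawn structures. B4 bears two methyl groups and one further carbon, the methylene C8. C8 is joined to C6, and C6 is double-bonded to C1, with the chain trans across that double bond as drawn. C6 bears one hydrogen. C1 bears one hydrogen and a pyridine ring. That ring has six atoms, one of them nitrogen, and it is joined to the chain through the carbon opposite the nitrogen. The whole reaction as drawn: `C[B:4](C)[CH2:8]/[CH:6]=[CH:1]/c1ccncc1>>C[B:4](C)[C@H:1](c1ccncc1)[CH:6]=[CH2:8]`. As drawn, from left to right, this step is a 1,3-borotropic shift of an allylboron compound.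

Reactant and product are isomers: nothing enters or leaves, and neither side carries a formal charge. Four bonds change, all among B4, C8, C6 and C1. B4-C1 forms and B4-C8 breaks. C8-C6 rises to a double bond, and C6-C1 drops to a single bond. The two methyl groups stay on B4, and the pyridine ring stays on C1. The ring nitrogen has no bond on the list of changes. Boron has three carbon neighbours on both sides of the arrow, with C1 in the place of C8. What is new in the product is the boron-bearing carbon: C1 now bears B4, the pyridine ring, one hydrogen and C6, four different groups, and it is drawn as a stereocentre with a defined configuration. C8 is now a terminal methylene end, and C6 is a vinyl carbon.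

Electronic energies in the gas phase, barriers from the reactant at its lowest located minimum; both levels on geometries from B3LYP-D3(BJ)/def2-SVP. At B3LYP-D3(BJ)/def2-SVP this step's barrier is 15.8 kcal/mol, at B3LYP-D3(BJ)/def2-TZVP 17.4 kcal/mol: a move by +1.6 kcal/mol. The class's own record, 87 steps computed alike: a median move of +2.2 kcal/mol, eight of ten from +1.6 kcal/mol to +2.8 kcal/mol: this step lies at the lower edge of that span. Add the class's median to a barrier at B3LYP-D3(BJ)/def2-SVP: in eight of ten or more of these steps the sum lay within 0.6 kcal/mol of the barrier at B3LYP-D3(BJ)/def2-TZVP; on a next step of the class allow for as much. This step's own sum, 18.0 kcal/mol, misses its barrier at B3LYP-D3(BJ)/def2-TZVP by 0.6 kcal/mol: within the allowance; taken as it is, the barrier at B3LYP-D3(BJ)/def2-SVP misses that at B3LYP-D3(BJ)/def2-TZVP by 1.6 kcal/mol; this step is itself among the 87 steps counted.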